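Start with what sits on the reacting atoms in `CC[N+:5](=[CH2:9])[O-:7].FC(F)(F)OC[C:2]#[CH:1]>>CC[N:5]1[CH2:9][CH:1]=[C:2](COC(F)(F)F)[O:7]1`. One molecule is a nitrone: N5 carries a positive charge and an ethyl group, O7 is the negatively charged oxygen on N5, and C9 is a plain methylene end, double-bonded to N5 and bearing two hydrogens. The other molecule is a terminal alkyne. C1 is its end carbon and bears one hydrogen. C2 bears a methylene group, and that methylene carries an oxygen capped by a trifluoromethyl group, which places the ether oxygen one carbon away from the triple bond. The two ends of the nitrone, C9 and O7, meet the two alkyne carbons. C9-C1 forms between the methylene end and the hydrogen-bearing alkyne carbon, and O7-C2 forms between the oxygen and the substituted alkyne carbon. In the same step C9-N5 drops to a single bond and C1-C2 goes from a triple to a double bond. What is new in the product is a ring of five atoms, and its nitrogen and oxygen bear no formal charges.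

For this reaction's class there is a card (the numbers of one class's reactions, counted together), made from 55 reactions that we computed ourselves; as drawn, each is a 1,3-dipolar cycloaddition of a nitrone to an alkyne; all of them pair a nitrone with a terminal alkyne; of each the card counts the path that bonds the substituted carbon of the alkyne to the oxygen end of the dipole. At ωB97M-V/def2-TZVP//B3LYP-D3(BJ)/def2-SVP in the gas phase, all energies are electronic; a barrier counts from the separated molecules. With 10.6 kcal/mol as their median, eight of ten of the card's barriers fall between 8.0 kcal/mol and 12.7 kcal/mol. The card checks itself: one member is left out and estimated by the median of the rest, and so each in turn; the mean miss is 1.5 kcal/mol, and for 67% of the members the estimate comes within two kcal/mol. The card's estimate for this reaction, made without it, comes to 10.6 kcal/mol. Computed for this reaction itself, the barrier is 9.5 kcal/mol. Among the card's barriers this one lies inside the span that holds eight of ten. The estimate is 1.1 kcal/mol too high; this miss is smaller than the card's mean error, 1.5 kcal/mol. At the saddle point, for C9-C1 the card's middle eight tenths run from 2.13 Å to 2.20 Å, the card's estimate is 2.16 Å, the calculated length 2.12 Å; for O7-C2 the card's middle eight tenths run from 2.07 Å to 2.24 Å, the card's estimate is 2.16 Å, the calculated length 2.18 Å.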